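For the reaction `C[C:1]#[C:9]C.c1coc([S:2][OH:3])c1>>C/[CH:1]=[C:9](\C)[S@@:2](c1ccco1)=[O:3]`, which bonds change between which atoms, and how high is the barrier of the step? In the alkyne `C[C:1]#[C:9]C`, each of the reacting carbons C1 and C9 bears a methyl group, and a triple bond joins the two. In the sulfenic acid `[OH:3][S:2]c1ccco1`, S2 bears a furan ring, attached through the ring carbon next to the ring oxygen, and a hydroxyl group made up of O3 and H3. The step drawn here, read from left to right, is a syn addition of a sulfenic acid to an alkyne over five centres, giving the vinyl sulfoxide. C9-S2 forms, joining the sulfur to one alkyne carbon. H3 passes from O3 to C1: O3-H3 breaks and C1-H3 forms in the same step. S2-O3 rises to a double bond, and the triple bond C1-C9 becomes a double bond. In the product `C/[CH:1]=[C:9](\C)[S@:2](=[O:3])c1ccco1`, H3 and S2 stand on the same side of C1-C9, and the two methyl groups stand on the other side. S2, now bearing O3, C9 and the furan ring, is a stereocentre, drawn in one configuration. Nothing was optimised in a solvent model: the gas-phase geometries are kept, and the energy in such a model is computed on them as they are; barriers are told in electronic energy, at B3LYP-D3(BJ)/def2-SVP; as its zero a barrier has the separated molecules. The barrier of this step is 13.8 kcal/mol in the gas phase, 17.2 kcal/mol in a conductor-like polarizable continuum model of acetonitrile, a shift of +3.4 kcal/mol with the change of medium. Taking the 338 counted steps of the class together, this change of medium moves the barrier by +3.0 kcal/mol in the median; +2.3 kcal/mol to +3.7 kcal/mol covers eight of ten steps; this step belongs to those counted and lies within that span. With a further step of the class in view, add 3.0 kcal/mol to the value in the gas phase, and the result estimates that step's barrier in the conductor-like model of acetonitrile, plus or minus 0.7 kcal/mol, the span's greatest distance from the median; that margin is on the change of medium alone. This step's barrier by the rule is 13.8 kcal/mol plus 3.0 kcal/mol, which is 16.8 kcal/mol; in the conductor-like model of acetonitrile the calculation finds 17.2 kcal/mol, a distance of 0.4 kcal/mol, inside the margin; the barrier in the gas phase, left as it is, lies 3.4 kcal/mol from the value computed in the conductor-like model of acetonitrile.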